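Start at the reactant end of the path, with a hydrogen molecule as one partner and a small unsaturated molecule as the other. The reaction as drawn is `[H]/[N:9]=[C:1](\N)[C:7](C)=[C:4](C)C.[H][H]>>C[C:7]([CH:4](C)C)=[C:1](N)[NH2:9]`.

Read the left side the way you read any substrate. C1 carries an amino group and a double bond to N9, and N9 bears one hydrogen. C1 is also joined to C7, which carries a methyl group and a double bond to C4, and C4 bears two methyl groups. So the atoms N9, C1, C7 and C4 make a chain of four, with a double bond at each end. Ha and Hb are the two atoms of the hydrogen molecule.

Now the right side. The two hydrogen atoms end up on different atoms: Ha on N9, which has become a second amino group on C1, and Hb on C4. The remaining double bond lies between C1 and C7.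

Six bonds are in play. C4-Hb forms and N9-Ha forms, and these are the two new bonds. Hb-Ha breaks. C1-N9 drops to a single bond, C4-C7 drops to a single bond, and C1-C7 rises to a double bond. In the calculation, the reacting atoms at the transition state form a ring of six atoms: Hb, C4, C7, C1, N9 and Ha.

Anyone planning this reaction has a few questions. How high is the barrier? Where on the path does the transition state lie? Do the three bonds to hydrogen change together or one after the other? And how much energy comes out overall?

Unless something else is named, an energy here is an electronic energy at B3LYP-D3(BJ)/def2-SVP in the gas phase, and a barrier is counted from the complex of the two partners. The bond orders are of Wiberg's kind, in the IAO basis.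

On the climb, watch the two hydrogen atoms and the atoms they end up on. 23% into the stretch of the path in which the bonds change, the electronic energy at B3LYP-D3(BJ)/def2-SVP in the gas phase stands at 21.8 kcal/mol above the complex of the two partners; C4-Hb is 2.08 Å long (bond order 0.05), N9-Ha is 1.72 Å long (0.13), Hb-Ha is 0.79 Å long (0.83).

Next comes the top of the climb, the point every molecule on this route has to pass. The transition state comes at 56% of the stretch of the path in which the bonds change, and judged by how far the bond changes have come, the transition state is central. The height of that point is the number a chemist plans around. The calculation gives a barrier in electronic energy above the complex of the two partners at B3LYP-D3(BJ)/def2-SVP in the gas phase that comes to 30.2 kcal/mol. Beside it stands a barrier in electronic energy above the complex of the two partners at ωB97M-V/def2-TZVP//B3LYP-D3(BJ)/def2-SVP in the gas phase that comes to 35.5 kcal/mol.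

Now the question of sequence, taken for the path as a whole and then for each bond to hydrogen. The path has a single stage. Bond by bond, C4-Hb reaches half of its change at 67% of the stretch of the path in which the bonds change, N9-Ha reaches half of its change at 60% of that stretch, and Hb-Ha reaches half of its change at 57% of that stretch.

Past the top, go to the far side of that stretch and look again at the two new bonds and the old one. 98% into the stretch of the path in which the bonds change, the electronic energy at B3LYP-D3(BJ)/def2-SVP in the gas phase stands at 4.1 kcal/mol below the complex of the two partners; C4-Hb is 1.23 Å long (bond order 0.85), N9-Ha is 1.03 Å long (0.86), Hb-Ha is 1.53 Å long (0.04). The point at 98% of that stretch is not the path's end: its energy stands 20.1 kcal/mol above the minimum at the product end of the path. The calculation gives a reaction energy in electronic energy between the minima at the two ends of the path at B3LYP-D3(BJ)/def2-SVP in the gas phase that comes to -24.2 kcal/mol.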